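Student: How high is the barrier for this rearrangement through the boat, and how far apart are the reacting atoms at the top?

The forecaster could see the two drawn structures, the list of bonds that change, the boat shape of the path asked about, and the method and medium. It could not see any computed energy, length, bond order or charge. Let us start where it started, with `C[C:6](=[CH2:1])[O:5][CH2:7]/[CH:8]=[CH:9]/F` going to `C[C:6]([CH2:1][C@@H:9](F)[CH:8]=[CH2:7])=[O:5]`.

Read the labels round the chain. C1 is the methylene end of the vinyl ether part and is doubly bonded to C6. C6 carries a methyl group and is joined to O5. O5 is joined to C7, a methylene carbon, and then come C8 and C9, joined by a double bond, with the fluorine on C9. In the product C1-C9 is a new bond. O5-C7 breaks. C6-O5 rises to a double bond, and C7-C8 rises to a double bond as well. C1-C6 drops to a single bond, and C8-C9 drops to a single bond. The six labelled atoms form a ring of six atoms at the transition state, and its shape is a boat.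

Now the reasoning from the structures alone. The forecaster reasoned that the methyl group on C6 would help the developing carbonyl character and take a little off the barrier. It thought that the pull of the fluorine would make C9 a poorer partner for C1. The forecaster pictured the fluorine in the boat being pushed into an unfavourable contact with the vinyl ether part. The barrier was therefore expected to lie above what a chair would need.

On the geometry, the forecaster expected the breaking carbon-oxygen bond to be clearly stretched and the forming carbon-carbon bond to be still long. It reasoned that C9 would be reluctant to become tetrahedral, and that this reluctance and the boat arrangement would push the forming bond outward. The forecaster judged that both bonds would stand roughly midway between their reactant and product values, so it expected a central transition state.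

Then the calculation, beginning with the geometry. For the scale of the forming bond, the optimised structures have C1-C9 measuring 1.53 Å at the product end of the path. At the saddle point the same pair of atoms is found with C1-C9 measuring 2.38 Å at the transition state. On that distance: the forecast of 2.30 Å for C1-C9 is 0.08 Å shorter than the calculated value and counts as a hit.

The breaking bond starts with O5-C7 measuring 1.42 Å at the reactant end of the path. In the boat the calculation finds O5-C7 measuring 1.96 Å at the transition state. The forecast of 1.95 Å for O5-C7 is 0.01 Å shorter than the calculated value and counts as a hit.

That this structure is a true saddle point is seen from a single imaginary frequency of 440i cm-1. Both bonds take part in that motion: of the stretching of the two forming and breaking bonds in the imaginary mode, C1-C9 makes up 47%, and of the stretching of the two forming and breaking bonds in the imaginary mode, O5-C7 makes up 53%.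

How far have the bonds come in terms of electrons? A word on the measure is needed here: the bond orders are of Wiberg's kind, in the IAO basis and the charges are IAO charges, at B3LYP-D3(BJ)/def2-SVP. The saddle point shows a C1-C9 bond order of 0.30 at the transition state and an O5-C7 bond order of 0.40. Put as progress, C1-C9 has made 30% of its change in bond order, and O5-C7 has made 57% of its change in bond order. For the pair, the two forming and breaking bonds have made 44% of their change in bond order on average. As to where the saddle point lies on the way, the blind forecast that the transition state would be central holds: the saddle point is central.

The four bonds that only change their order can be checked in the same place. The vinyl ether part has a C1-C6 bond order of 1.48 at the transition state and a C6-O5 bond order of 1.38. The allyl part has a C7-C8 bond order of 1.42 and a C8-C9 bond order of 1.46.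

That leaves your question about the height. The convention comes before the value: barriers are counted from the minimum at the reactant end of the path; unless something else is named they are given in electronic energy, in the gas phase, at ωB97M-V/def2-TZVP//B3LYP-D3(BJ)/def2-SVP. Across the whole step the computed path has a reaction energy in electronic energy between the minima at the two ends of the path at ωB97M-V/def2-TZVP//B3LYP-D3(BJ)/def2-SVP in the gas phase that comes to -20.8 kcal/mol. To reach the boat the molecule must pass a 34.5 kcal/mol barrier in electronic energy above the minimum at the reactant end of the path at ωB97M-V/def2-TZVP//B3LYP-D3(BJ)/def2-SVP in the gas phase. Set against this value, the blind forecast of 32.0 kcal/mol for the barrier in electronic energy above the minimum at the reactant end of the path at ωB97M-V/def2-TZVP//B3LYP-D3(BJ)/def2-SVP in the gas phase lies 2.5 kcal/mol under the calculated value.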